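Start with what is drawn. In `CC(=O)[CH:3]=[N+:8]=[N-:1]` the carbon C3 carries an acetyl group and one hydrogen, and it is joined to N8, with the terminal N1 beyond it. In `COC(OC)/[CH:5]=[CH:7]/C` the alkene carbon C5 carries a dimethoxymethyl group and the alkene carbon C7 carries a methyl group. The step as drawn is `CC(=O)[CH:3]=[N+:8]=[N-:1].COC(OC)/[CH:5]=[CH:7]/C>>COC(OC)[C@@H:5]1[C@@H:3](C(C)=O)[N:8]=[N:1][C@H:7]1C`.

The step drawn here, read from left to right, is a 1,3-dipolar cycloaddition of a diazo compound to an alkene.

What must change can be read straight from the drawing. C3-C5 forms and N1-C7 forms. C5-C7 drops to a single bond, and so does C3-N8. The product `COC(OC)[C@H:5]1[C@H:7](C)[N:1]=[N:8][C@@H:3]1C(C)=O` is a ring of five atoms: C3, C5, C7, N1 and N8.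

What could anyone say about the height of this step from the groups alone? The forecaster reasoned that the acetyl group would lower the orbitals of the dipole. It reasoned that the alkene would be roughly neutral to mildly electron-rich. The forecaster expected the filled orbital of the alkene to donate into the empty orbital of the dipole. It judged that neither alkene carbon would be strongly polarized. The forecaster concluded that the electronic preference would be modest.

And the energy balance? The forecaster reasoned that two new single bonds and a nitrogen-nitrogen double bond would outweigh the lost carbon-carbon pi bond and the dipole pi system. It expected lost acetyl conjugation and some eclipsing in the ring to eat into that gain.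

So the first thing to establish is how high the saddle point stands, and on what terms. For the energies, what follows is electronic energy at ωB97M-V/def2-TZVP on geometries from B3LYP-D3(BJ)/def2-SVP in the gas phase, with each barrier counted from the separated molecules, wherever nothing else is named. The step faces an 18.3 kcal/mol barrier in electronic energy above the separated molecules at ωB97M-V/def2-TZVP//B3LYP-D3(BJ)/def2-SVP in the gas phase. The blind forecast of 22.0 kcal/mol for the barrier in electronic energy above the separated molecules at ωB97M-V/def2-TZVP//B3LYP-D3(BJ)/def2-SVP in the gas phase came out 3.7 kcal/mol too high.

Is a bare electronic energy enough, though? Zero-point energy is the vibrational energy that a molecule keeps even at the bottom of its potential well. Counting it brings a 19.8 kcal/mol barrier in electronic energy with zero-point energy above the separated molecules at ωB97M-V/def2-TZVP//B3LYP-D3(BJ)/def2-SVP in the gas phase.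

What does enthalpy add to the picture? The calculation arrives at a 19.1 kcal/mol barrier in enthalpy above the separated molecules at ωB97M-V/def2-TZVP//B3LYP-D3(BJ)/def2-SVP in the gas phase. At B3LYP-D3(BJ)/def2-SVP in the gas phase, enthalpy in place of electronic energy moves the barrier, counted from the separated molecules, by 0.8 kcal/mol: the two values count as about the same.

Next comes the question a sceptic presses hardest: what happens in free energy? The answer is a 33.8 kcal/mol barrier in free energy (harmonic, 1 atm) above the separated molecules at ωB97M-V/def2-TZVP//B3LYP-D3(BJ)/def2-SVP in the gas phase.

Does the treatment of the low modes matter? Their replacement gives a 34.2 kcal/mol barrier in free energy (low modes after Grimme, 1 atm) above the separated molecules at ωB97M-V/def2-TZVP//B3LYP-D3(BJ)/def2-SVP in the gas phase.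

Which standard state is meant must also be asked. The harmonic treatment then gives a 31.9 kcal/mol barrier in free energy (harmonic, 1 M) above the separated molecules at ωB97M-V/def2-TZVP//B3LYP-D3(BJ)/def2-SVP in the gas phase. The low-mode treatment gives a 32.3 kcal/mol barrier in free energy (low modes after Grimme, 1 M) above the separated molecules at ωB97M-V/def2-TZVP//B3LYP-D3(BJ)/def2-SVP in the gas phase.

Where does the step lead? The path shows a reaction energy of -22.4 kcal/mol in electronic energy between the minima at the two ends of the path at B3LYP-D3(BJ)/def2-SVP in the gas phase. The same path carries a reaction energy of -31.0 kcal/mol in electronic energy between the minima at the two ends of the path at ωB97M-V/def2-TZVP//B3LYP-D3(BJ)/def2-SVP in the gas phase. The two sides show a reaction energy of -37.6 kcal/mol in electronic energy between the separate, relaxed molecules of the two sides at ωB97M-V/def2-TZVP//B3LYP-D3(BJ)/def2-SVP in the gas phase. The blind forecast of -34.0 kcal/mol for the reaction energy in electronic energy between the separate, relaxed molecules of the two sides at ωB97M-V/def2-TZVP//B3LYP-D3(BJ)/def2-SVP in the gas phase came out 3.6 kcal/mol too high.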